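`[CH:1]#[CH:7].Cl[B:5](c1ccccc1)[Cl:2]`

Each of the two carbon atoms of the alkyne `[CH:1]#[CH:7]`, C1 and C7, carries one hydrogen atom and the triple bond to its partner, and neither end bears any other group. The boron atom B5 of `Cl[B:5](c1ccccc1)[Cl:2]` has three neighbours: a carbon atom of the phenyl ring, the chlorine atom Cl2, and a second chlorine atom that carries no label. All atoms of both molecules are drawn uncharged. The reaction as drawn is `[CH:1]#[CH:7].Cl[B:5](c1ccccc1)[Cl:2]>>Cl[B:5](c1ccccc1)/[CH:1]=[CH:7]\[Cl:2]`. The step drawn here, read from left to right, is a haloboration of an alkyne, boron and the halogen adding to one side over four centres. Two bonds form and one breaks. The bond B5-Cl2 breaks, and Cl2 is detached from boron. The new bond C1-B5 forms between boron and one alkyne carbon, and the new bond C7-Cl2 forms between the detached chlorine atom and the other alkyne carbon. C1-C7 drops to a double bond. In the product, C1 bears B5 and one hydrogen atom, C7 bears Cl2 and one hydrogen atom, and B5 and Cl2 stand cis across that double bond. The three neighbours of B5 are now C1, the phenyl ring and the unlabelled chlorine atom.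
The two barriers told here count from the separated molecules; in this class two molecules meet at the saddle point; all at B3LYP-D3(BJ)/def2-SVP, geometries and harmonic frequencies too, as ideal gases at 298.15 K and 1 atm each. To the electronic barrier are added the changes in zero-point energy and thermal enthalpy and the entropy term, which is minus the temperature times the change in entropy. For this step the calculation gives 19.3 kcal/mol in electronic energy and 29.4 kcal/mol in free energy: its correction is +10.1 kcal/mol. By itself the entropy term is +10.3 kcal/mol: two molecules that moved freely are one unit at the saddle point, and that motion is now vibration. 59 steps counted for the class: a median correction of +12.3 kcal/mol, four in five between +10.4 kcal/mol and +13.9 kcal/mol; this step's correction lies under that range. With only the electronic barrier of a further step in hand: add 12.3 kcal/mol, keep 1.9 kcal/mol as margin; at least four of five counted steps lay inside. Applied here the rule yields 31.6 kcal/mol, the calculation 29.4 kcal/mol; that leaves 2.2 kcal/mol, which is outside the margin.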